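How high is the barrier of the step `COC(=O)[C:4]1=[C:8](C(F)F)[CH2:9][C:5](=O)[O:1][CH2:2]1>>COC(=O)[C:4]([C:8](C(F)F)=[CH2:9])=[CH2:2].O=[C:5]=[O:1]`, and what number does each level of theory put on its saddle point?

The structures come first. The reactant is a six-membered ring made of C4, C8, C9, C5, O1 and C2, with a double bond between C4 and C8. C4 carries the methyl ester group and C8 carries the difluoromethyl group. C9 is a methylene group lying between C8 and the ring carbonyl carbon C5, and C2 is a methylene group lying between C4 and the ring oxygen O1. The step drawn here, read from left to right, is a retro-hetero-Diels-Alder loss of carbon dioxide from a 3,6-dihydro-2-pyranone to a diene. Two bonds must break: C9-C5 and C2-O1. C9-C8 rises to a double bond, C4-C2 rises to a double bond, C8-C4 drops to a single bond, and O1-C5 rises to a double bond. C4, still carrying the ester group, ends up between C8 and the methylene end C2, while C5 and O1 leave as carbon dioxide.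

The saddle point and the minima on both sides were optimised at B3LYP-D3(BJ)/def2-SVP, and every other level here is a single point on those geometries. Two questions are open. How high is the saddle point at the level of the geometry, and where do the two sides of the step lie? And what does each other level give for the same saddle point?

What follows is electronic energy at B3LYP-D3(BJ)/def2-SVP in the gas phase wherever nothing else is named, with each barrier counted from the reactant at its lowest located minimum. The step carries a barrier in electronic energy above the reactant at its lowest located minimum at B3LYP-D3(BJ)/def2-SVP in the gas phase that comes to 42.6 kcal/mol. Between its two sides the calculation finds a reaction energy in electronic energy between the separate, relaxed molecules of the two sides at B3LYP-D3(BJ)/def2-SVP in the gas phase that comes to 4.9 kcal/mol.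

The basis set comes next. The step now carries a barrier in electronic energy above the reactant at its lowest located minimum at B3LYP-D3(BJ)/def2-TZVP//B3LYP-D3(BJ)/def2-SVP in the gas phase that comes to 40.0 kcal/mol. Its two sides are separated by a reaction energy in electronic energy between the separate, relaxed molecules of the two sides at B3LYP-D3(BJ)/def2-TZVP//B3LYP-D3(BJ)/def2-SVP in the gas phase that comes to -2.0 kcal/mol. Going from B3LYP-D3(BJ)/def2-SVP to B3LYP-D3(BJ)/def2-TZVP//B3LYP-D3(BJ)/def2-SVP, in electronic energy in the gas phase, lowers the barrier, counted from the reactant at its lowest located minimum, by 2.6 kcal/mol.

In the next single point, the dispersion term and the basis set both differ from those of the geometry's level. This single point yields a barrier in electronic energy above the reactant at its lowest located minimum at B3LYP/6-31G(d)//B3LYP-D3(BJ)/def2-SVP in the gas phase that comes to 42.8 kcal/mol. For the two sides it yields a reaction energy in electronic energy between the separate, relaxed molecules of the two sides at B3LYP/6-31G(d)//B3LYP-D3(BJ)/def2-SVP in the gas phase that comes to 1.6 kcal/mol. Going from B3LYP-D3(BJ)/def2-SVP to B3LYP/6-31G(d)//B3LYP-D3(BJ)/def2-SVP, in electronic energy in the gas phase, moves the barrier, counted from the reactant at its lowest located minimum, by 0.2 kcal/mol, which counts as about the same.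

Now a different functional enters on the basis set of the geometry. The saddle point here has a barrier in electronic energy above the reactant at its lowest located minimum at PBE0-D3(BJ)/def2-SVP//B3LYP-D3(BJ)/def2-SVP in the gas phase that comes to 48.0 kcal/mol. The two sides are set apart by a reaction energy in electronic energy between the separate, relaxed molecules of the two sides at PBE0-D3(BJ)/def2-SVP//B3LYP-D3(BJ)/def2-SVP in the gas phase that comes to 11.9 kcal/mol. Going from B3LYP-D3(BJ)/def2-SVP to PBE0-D3(BJ)/def2-SVP//B3LYP-D3(BJ)/def2-SVP, in electronic energy in the gas phase, raises the barrier, counted from the reactant at its lowest located minimum, by 5.4 kcal/mol.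

The remaining single point pairs another functional with the basis set met in the second level above. The step then carries a barrier in electronic energy above the reactant at its lowest located minimum at M06-2X/def2-TZVP//B3LYP-D3(BJ)/def2-SVP in the gas phase that comes to 48.5 kcal/mol. Its two sides stand at a reaction energy in electronic energy between the separate, relaxed molecules of the two sides at M06-2X/def2-TZVP//B3LYP-D3(BJ)/def2-SVP in the gas phase that comes to 1.9 kcal/mol. Going from B3LYP-D3(BJ)/def2-SVP to M06-2X/def2-TZVP//B3LYP-D3(BJ)/def2-SVP, in electronic energy in the gas phase, raises the barrier, counted from the reactant at its lowest located minimum, by 5.8 kcal/mol.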